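Two molecules go into this reaction whichever way it runs: the diene `C[Si](C)(C)[C:3]([CH:1]=[CH2:8])=[CH2:9]` and the dienophile `N#C/[CH:6]=[CH:2]/Cl`. On the diene, the trimethylsilyl group stands on C3, and the two open ends are C8, reached through C1, and C9, joined directly to C3. On the dienophile, C6 carries the cyano group and C2 carries the chlorine. Neither molecule is symmetrical, so there are two ways to join the ends.

The meta pairing, drawn for its exo case, is `C[Si](C)(C)[C:3]([CH:1]=[CH2:8])=[CH2:9].N#C/[CH:6]=[CH:2]/Cl>>C[Si](C)(C)[C:3]1=[CH:1][CH2:8][C@H:2](Cl)[C@@H:6](C#N)[CH2:9]1`. C8-C2 and C9-C6 are the two bonds that form. The para pairing, again drawn for its exo case, is `C[Si](C)(C)[C:3]([CH:1]=[CH2:8])=[CH2:9].N#C/[CH:6]=[CH:2]/Cl>>C[Si](C)(C)[C:3]1=[CH:1][CH2:8][C@H:6](C#N)[C@@H:2](Cl)[CH2:9]1`, with C8-C6 and C9-C2 as the two new bonds. Both pairings close a six-membered ring. In the drawn products of both, C1-C3 rises to a double bond, C8-C1 drops to a single bond, C3-C9 drops to a single bond, and C2-C6 drops to a single bond.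

Each pairing then goes by two names, exo and endo, which gives four paths from the same starting structures: exo meta, endo meta, exo para and endo para. The bonds made are the same within a pairing, and the shape of the transition state is what separates the two names. On all four paths the reacting atoms form a ring of six atoms at the transition state.

That leaves several things open. At each transition state, how long are the two new bonds, and which of them is the shorter? What barrier does each path have, and how clearly can the four be told apart? Do the products differ in energy? And what charge stands on the two dienophile carbons?

Start with the meta pairing, where the new bonds run from C8 to C2 and from C9 to C6. C9-C6 at the transition state of the exo meta path, 2.36 Å, is longer than C8-C2, 2.18 Å, and C9-C6 at the transition state of the endo meta path, 2.32 Å, is longer than C8-C2, 2.21 Å. The para pairing joins C9 to C2 and C8 to C6. C8-C6 at the transition state of the exo para path, 2.42 Å, is longer than C9-C2, 2.14 Å, and C9-C2 at the transition state of the endo para path, 2.17 Å, is shorter than C8-C6, 2.35 Å.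

With the geometries in hand, the next question is the barrier on each path. Unless something else is named, barriers are counted from the separated molecules and given in electronic energy, in the gas phase, at ωB97M-V/def2-TZVP//B3LYP-D3(BJ)/def2-SVP. For the four paths, in rising order of the barrier in electronic energy above the separated molecules at ωB97M-V/def2-TZVP//B3LYP-D3(BJ)/def2-SVP in the gas phase: the endo para path, 17.0 kcal/mol, and the endo meta path, 17.2 kcal/mol, and the exo meta path, 17.4 kcal/mol, and the exo para path, 17.9 kcal/mol, about the same. Across the series the calculation shows a range of 0.9 kcal/mol between the lowest and the highest value of the barrier in electronic energy above the separated molecules at ωB97M-V/def2-TZVP//B3LYP-D3(BJ)/def2-SVP in the gas phase in the series.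

Now the two endo paths, which differ in the pairing of the ends: the barrier in electronic energy above the separated molecules at ωB97M-V/def2-TZVP//B3LYP-D3(BJ)/def2-SVP in the gas phase of the endo meta path and that of the endo para path lie 0.2 kcal/mol apart, which counts as about the same. The endo para path and the endo meta path lie too close to name a winner.

The products can be set beside each other as well: in rising order of the reaction energy in electronic energy between the separate, relaxed molecules of the two sides at ωB97M-V/def2-TZVP//B3LYP-D3(BJ)/def2-SVP in the gas phase: the endo meta path, -51.9 kcal/mol, and the endo para path, -51.9 kcal/mol, and the exo meta path, -51.9 kcal/mol, and the exo para path, -51.9 kcal/mol, about the same.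

Next come the atoms. Bond orders are Wiberg bond orders in the IAO basis and charges are IAO charges, at B3LYP-D3(BJ)/def2-SVP. How far have the new bonds come on each path? In the calculation, the transition state is early in all four paths.

The final question is the charge on the two dienophile carbons, C2 with its chlorine and C6 with its cyano group. The meta pairing has -0.11 e on C2 at the transition state of the exo meta path and -0.21 e on C6. Its other shape has -0.12 e on C2 at the transition state of the endo meta path and -0.20 e on C6. The para pairing has -0.11 e on C2 at the transition state of the exo para path and -0.21 e on C6. Its other shape has -0.12 e on C2 at the transition state of the endo para path and -0.20 e on C6.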